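Let us begin with what the forecaster could see. It had the structures in front of it, the bonds that change, the level, the medium and the questions put to it, and it had none of the calculation's numbers. Our board carries the same drawing, labels included: `C[Si](C)(C)C[C:1]1=[C:3](C#N)[C@H:6]2O[C@@H:2]1[CH:9]=[CH:5]2>>C[Si](C)(C)C[c:1]1[c:3](C#N)[cH:6]o[cH:2]1.[CH:5]#[CH:9]`.

As drawn, from left to right, this step is a retro-Diels-Alder loss of an alkyne from a 7-oxanorbornadiene to a furan.

Let us read the drawing slowly. C1 and C3 are joined by a drawn double bond. C1 carries the trimethylsilylmethyl group and C3 the cyano group. C2 is bonded to C1 and C6 to C3, and these two bridgehead carbons share the oxygen bridge. The other bridge is made of C9 and C5, drawn with a double bond between them, with C9 on C2 and C5 on C6. Two bonds break, C6-C5 and C2-C9. C5 and C9 leave as acetylene, and C1, C3, C6, the oxygen and C2 remain as a furan ring of five atoms that keeps both groups.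

Now the line of thought from the structures. The forecaster reasoned that the two bonds would break in one concerted event. It expected the gain of the furan ring to drive the split and to keep the barrier down. The forecaster reasoned that the cyano group on C3 would slightly weaken C6-C5. It thought the trimethylsilylmethyl group on C1 would act only indirectly at C2. It expected C6-C5 to be somewhat more stretched than C2-C9 at the transition state. Both bonds should be stretched there and still far from severed. The forecaster reasoned that the bonds would be partly broken and the furan partly formed at that point. It concluded that the transition state would be central.

We turn to the calculation, and to the geometry. The optimised reactant has C6-C5 measuring 1.55 Å at the reactant end of the path and C2-C9 measuring 1.55 Å. At the saddle point we read C6-C5 measuring 2.12 Å at the transition state. The forecast of 2.22 Å for C6-C5 came out 0.10 Å too long, which counts as a hit. On the C2 side of the skeleton stands C2-C9 measuring 2.23 Å. The forecast of 2.14 Å for C2-C9 came out 0.09 Å too short, which counts as a hit. But the guess that C6-C5 would be the more stretched bond does not hold: C2-C9 is the longer at the saddle point.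

Lengths give us one view of the saddle point, and the electrons give us another. For those we fix our terms: by bond order is meant the Wiberg bond order in the IAO basis, by charge the IAO charge, at B3LYP-D3(BJ)/def2-SVP. Take the two breaking bonds: the bond order of C6-C5 at the transition state, 0.41, is larger than that of C2-C9, 0.35. Around the furan ring in the making, the calculation has a C6-C3 bond order of 1.24 at the transition state, a C1-C2 bond order of 1.31 and a C3-C1 bond order of 1.39. Between the two carbons on their way out stands a C9-C5 bond order of 2.50. Those same two carbons carry charge as well. The reactant end has -0.16 e on C9 at the reactant end of the path and -0.15 e on C5. At the saddle point we find -0.21 e on C9 at the transition state and -0.21 e on C5.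

What does the whole path look like? Along the path the bonds change in one stage. And how far have the breaking bonds come at the saddle point? C6-C5 stands at 58% of its change in bond order at the transition state, and C2-C9 stands at 64% of its change in bond order. The two breaking bonds have made 61% of their change in bond order on average. The blind forecast that the transition state would be central does not hold: the saddle point is late.

That leaves the energies, and we write our convention on the board. What follows is enthalpy at B3LYP-D3(BJ)/def2-TZVP on geometries from B3LYP-D3(BJ)/def2-SVP in the gas phase wherever nothing else is named, with each barrier counted from the minimum at the reactant end of the path. For the step as a whole the calculation has a reaction energy in enthalpy between the minima at the two ends of the path at B3LYP-D3(BJ)/def2-TZVP//B3LYP-D3(BJ)/def2-SVP in the gas phase that comes to 8.4 kcal/mol. Next, the height of the saddle point, level by level. On the geometries optimised at B3LYP-D3(BJ)/def2-SVP, the saddle point's and those of the minima on both sides, the barrier in enthalpy above the minimum at the reactant end of the path in the gas phase comes to 37.3 kcal/mol at B3LYP-D3(BJ)/def2-SVP, 38.8 kcal/mol at B3LYP/6-31G(d), 41.3 kcal/mol at PBE0-D3(BJ)/def2-TZVP, 42.1 kcal/mol at ωB97X-D/def2-TZVP and 35.1 kcal/mol at B3LYP-D3(BJ)/def2-TZVP. The blind forecast of 30.0 kcal/mol for the barrier in enthalpy above the minimum at the reactant end of the path at B3LYP-D3(BJ)/def2-TZVP//B3LYP-D3(BJ)/def2-SVP in the gas phase came out 5.1 kcal/mol too low.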